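`O[NH:2][C:6](=[O:5])[CH:8]1[O:4][CH2:1]1`

I start with the bonds. C8-N2 forms. N2-C6 breaks. C8-C1 breaks. C8-O4 breaks. That is the whole list of bonds made and lost in `O[NH:2][C:6](=[O:5])[CH:8]1[O:4][CH2:1]1>>O[NH:2][CH:8]=[C:6]=[O:5].[O:4]=[CH2:1]`.

I read the reactant `[O:5]=[C:6]([NH:2]O)[CH:8]1[CH2:1][O:4]1` as drawn. C8, C1 and O4 make a three-membered ring. C8 also carries the carbonyl carbon C6, and C6 holds O5 and the nitrogen N2. N2 bears a hydroxyl group.

Now I run it forward. N2 leaves C6 and lands on the neighbouring carbon C8. C8 gives up both of its ring bonds. C1 and O4 stay joined and depart as `[CH2:1]=[O:4]`. In the drawing, C1-O4 rises to a double bond. What remains is `[O:5]=[C:6]=[CH:8][NH:2]O`. There C8-C6 rises to a double bond, and C6 keeps O5 on its other side. One molecule has become two.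

I commit to that picture and turn to the energy. The saddle point and the minima on both sides were optimised at B3LYP-D3(BJ)/def2-SVP. The other levels are single points on those structures. For the bookkeeping, energies are given in electronic energy at B3LYP-D3(BJ)/def2-SVP in the gas phase, unless something else is named, and a barrier is counted from the minimum at the reactant end of the path.

How high is the barrier for this step? What does each level say about it? How many kcal/mol lie between one level and another?

I take the barriers now, level by level: keeping the structures of the saddle point and of the minima on both sides as B3LYP-D3(BJ)/def2-SVP gave them, the barrier in electronic energy above the minimum at the reactant end of the path in the gas phase is 77.7 kcal/mol at B3LYP-D3(BJ)/def2-SVP, 77.9 kcal/mol at B3LYP/def2-SVP and 81.9 kcal/mol at ωB97M-V/def2-TZVP.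

The reaction energies get their own look. What does it cost to reach the two fragments? The geometry's own level gives a 24.5 kcal/mol reaction energy in electronic energy between the minima at the two ends of the path at B3LYP-D3(BJ)/def2-SVP in the gas phase. Leaving out the dispersion term, I find a 23.6 kcal/mol reaction energy in electronic energy between the minima at the two ends of the path at B3LYP/def2-SVP//B3LYP-D3(BJ)/def2-SVP in the gas phase. The third level returns a 25.6 kcal/mol reaction energy in electronic energy between the minima at the two ends of the path at ωB97M-V/def2-TZVP//B3LYP-D3(BJ)/def2-SVP in the gas phase.

Now the shifts of the barrier, in the same order of levels. For the dispersion term, at B3LYP-D3(BJ)/def2-SVP, in electronic energy, the D3(BJ) dispersion term moves the barrier, counted from the minimum at the reactant end of the path, by 0.1 kcal/mol, which counts as about the same. For the third level, going from B3LYP-D3(BJ)/def2-SVP to ωB97M-V/def2-TZVP//B3LYP-D3(BJ)/def2-SVP, in electronic energy in the gas phase, raises the barrier, counted from the minimum at the reactant end of the path, by 4.1 kcal/mol.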